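`CC[C:6]#[N+:9][O-:8].O=C1C=CC(=O)[CH:2]=[C:5]1F`

Five atoms make up the ring in which the bonds change: C6, N9 and O8 of `CC[C:6]#[N+:9][O-:8]`, and C2 and C5 of the second partner. Two bonds form, C6-C5 and O8-C2, while C6-N9 drops to a double bond and C5-C2 drops to a single bond. The second partner is the one thing that differs: the fluoro member starts from `O=C1C=CC(=O)[C:5](F)=[CH:2]1`, the chloro member from `O=C1C=CC(=O)[C:5](Cl)=[CH:2]1`. The group that varies stands on C5, and C5 is itself an atom that gains a bond. What has to be known, then? What does the exchange do to the barrier? Does it touch the bond on its own carbon, or O8-C2 as well? Do the two new bonds change evenly in both members? Does the end of the step move?

Energies need a convention before they can be compared: unless something else is named, an energy here is an electronic energy at ωB97M-V/def2-TZVP on geometries from B3LYP-D3(BJ)/def2-SVP in the gas phase, and a barrier is counted from the separated molecules. In the calculation, going from the chloro member to the fluoro member raises the barrier in electronic energy above the separated molecules at ωB97M-V/def2-TZVP//B3LYP-D3(BJ)/def2-SVP in the gas phase by 1.4 kcal/mol, from 9.5 kcal/mol to 10.9 kcal/mol.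

Now to each member's transition state, beginning at the carbon that carries the halogen. How long is C6-C5 there? In the optimised structures, C6-C5 at the transition state of the fluoro member, 2.08 Å, is shorter than that bond at the transition state of the chloro member, 2.12 Å. Then the bond at the opposite side of the forming ring: how long is O8-C2? Here O8-C2 at the transition state of the chloro member, 2.15 Å, is shorter than that bond at the transition state of the fluoro member, 2.20 Å.

Distances leave open how far the bonding has come, and that question needs a definition: by bond order is meant the Wiberg bond order in the IAO basis, at B3LYP-D3(BJ)/def2-SVP. What share of the change have the forming bonds made? The calculation finds that the mean share of their change in bond order that the two forming bonds have made at the transition state of the chloro member, 34%, and that at the transition state of the fluoro member, 34%, are about the same. Where on the path does that put the saddle point? Here the transition state is early in both members. How evenly do the two bonds change? The chloro member shows a synchronicity of 0.94 at the transition state of the chloro member, and the fluoro member shows a synchronicity of 0.89 at the transition state of the fluoro member.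

Where does the step end? With the ring closed, the reaction energy in electronic energy between the separate, relaxed molecules of the two sides at ωB97M-V/def2-TZVP//B3LYP-D3(BJ)/def2-SVP in the gas phase for the chloro member, -38.8 kcal/mol, and that for the fluoro member, -38.5 kcal/mol, are about the same.

One check remains: what do the energies from the geometry calculation itself give? There, the barrier in electronic energy above the separated molecules at B3LYP-D3(BJ)/def2-SVP in the gas phase for the chloro member, 4.5 kcal/mol, is lower than that for the fluoro member, 6.1 kcal/mol.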